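A: Read `COC(OC)[C:7](=[CH2:8])[CH2:5][N:6]=[N+:4]=[N-:1]>>COC(OC)[C:7]([CH2:8][N:1]=[N+:4]=[N-:6])=[CH2:5]` for the bonds that have to be made and broken: N1-C8 forms and N6-C5 breaks. In the carbon frame, C5-C7 rises to a double bond and C7-C8 drops to a single bond. C7 sits between C5 and C8 on both sides and keeps the carbon with its two methoxy groups. N4 stays in the middle of the three-nitrogen chain, while N1 and N6 trade places as the end bonded to carbon.

B: What class of step is that?

A: The step drawn here, read from left to right, is a [3,3]-sigmatropic shift of an allylic azide (Winstein rearrangement). The molecules on the two sides of this step are the same, though atoms have changed places: the step is degenerate.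

B: Where do the geometries come from?

A: The saddle point and the minima on both sides were optimised at B3LYP-D3(BJ)/def2-SVP in gas phase. Every other level here is a single point on those geometries.

B: How high is the saddle point between these two structures, and what separates the two ends?

A: From here on, energies are given in electronic energy at B3LYP-D3(BJ)/def2-SVP in the gas phase and a barrier is counted from the reactant at its lowest located minimum, unless something else is named. The calculation finds a 24.6 kcal/mol barrier above the reactant at its lowest located minimum, in electronic energy at B3LYP-D3(BJ)/def2-SVP in the gas phase. For the two ends it has a -0.7 kcal/mol reaction energy between the reactant and the product, each at its lowest located minimum, in electronic energy at B3LYP-D3(BJ)/def2-SVP in the gas phase.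

B: What does B3LYP/def2-SVP give, with the same basis set?

A: There the barrier comes out as a 26.9 kcal/mol barrier above the reactant at its lowest located minimum, in electronic energy at B3LYP/def2-SVP//B3LYP-D3(BJ)/def2-SVP in the gas phase. The two ends show a -0.2 kcal/mol reaction energy between the reactant and the product, each at its lowest located minimum, in electronic energy at B3LYP/def2-SVP//B3LYP-D3(BJ)/def2-SVP in the gas phase. Going from B3LYP-D3(BJ)/def2-SVP to B3LYP/def2-SVP//B3LYP-D3(BJ)/def2-SVP, in electronic energy in the gas phase, raises the barrier, counted from the reactant at its lowest located minimum, by 2.3 kcal/mol.

B: And with the other basis set, B3LYP/6-31G(d)?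

A: That single point yields a 23.5 kcal/mol barrier above the reactant at its lowest located minimum, in electronic energy at B3LYP/6-31G(d)//B3LYP-D3(BJ)/def2-SVP in the gas phase. The ends come to a -0.5 kcal/mol reaction energy between the reactant and the product, each at its lowest located minimum, in electronic energy at B3LYP/6-31G(d)//B3LYP-D3(BJ)/def2-SVP in the gas phase. Going from B3LYP-D3(BJ)/def2-SVP to B3LYP/6-31G(d)//B3LYP-D3(BJ)/def2-SVP, in electronic energy in the gas phase, lowers the barrier, counted from the reactant at its lowest located minimum, by 1.1 kcal/mol.

B: Two levels remain, each with another functional and another basis set. What about ωB97M-V/def2-TZVP?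

A: The saddle point stands at a 26.7 kcal/mol barrier above the reactant at its lowest located minimum, in electronic energy at ωB97M-V/def2-TZVP//B3LYP-D3(BJ)/def2-SVP in the gas phase. The ends show a -0.7 kcal/mol reaction energy between the reactant and the product, each at its lowest located minimum, in electronic energy at ωB97M-V/def2-TZVP//B3LYP-D3(BJ)/def2-SVP in the gas phase. Going from B3LYP-D3(BJ)/def2-SVP to ωB97M-V/def2-TZVP//B3LYP-D3(BJ)/def2-SVP, in electronic energy in the gas phase, raises the barrier, counted from the reactant at its lowest located minimum, by 2.1 kcal/mol.

B: And ωB97X-D/def2-TZVP?

A: The calculation there has a 28.7 kcal/mol barrier above the reactant at its lowest located minimum, in electronic energy at ωB97X-D/def2-TZVP//B3LYP-D3(BJ)/def2-SVP in the gas phase. Its ends come to a -0.6 kcal/mol reaction energy between the reactant and the product, each at its lowest located minimum, in electronic energy at ωB97X-D/def2-TZVP//B3LYP-D3(BJ)/def2-SVP in the gas phase. Going from B3LYP-D3(BJ)/def2-SVP to ωB97X-D/def2-TZVP//B3LYP-D3(BJ)/def2-SVP, in electronic energy in the gas phase, raises the barrier, counted from the reactant at its lowest located minimum, by 4.1 kcal/mol.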